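Take the two molecules as drawn, `C[C:7]#[N+:6][CH2-:8]` and `C1C[CH:5]=[CH:1]O1`, and look at what sits on each reacting atom. In the open chain, C7 carries a methyl group and is joined to N6 by a triple bond. N6 bears a formal positive charge, and its other neighbour is C8, a methylene end with a formal negative charge. The second molecule is a ring of five atoms with one oxygen in it. Its double bond is C1-C5. C1 is bonded to the ring oxygen, while C5 has a ring methylene group as its neighbour. Each of these two carbons holds one hydrogen and nothing else outside the ring.

What can happen here? C7 and C8 must each find a carbon of the double bond, and you have two ways to pair them. Path 1 is drawn as `C[C:7]#[N+:6][CH2-:8].C1C[CH:5]=[CH:1]O1>>C[C:7]1=[N:6][CH2:8][C@@H:1]2OCC[C@H:5]12`, where C7-C5 and C8-C1 form. Path 2 is drawn as `C[C:7]#[N+:6][CH2-:8].C1C[CH:5]=[CH:1]O1>>C[C:7]1=[N:6][CH2:8][C@@H:5]2CCO[C@H:1]12`, where C7-C1 and C8-C5 form. In either case a second ring closes onto the first, C1-C5 drops to a single bond, and C7-N6 drops to a double bond. The products are `C[C:7]1=[N:6][CH2:8][C@@H:1]2OCC[C@H:5]12` and `C[C:7]1=[N:6][CH2:8][C@@H:5]2CCO[C@H:1]12`. They differ in one place: on path 1 the ring oxygen stands on the carbon bonded to C8, and on path 2 it stands on the carbon bonded to C7.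

Which pairing do the structures alone point to? The forecaster reasoned, probably mistakenly, that C8 would act as the nucleophilic end and C7 as the electrophilic end; in a simple nitrile ylide such as this, the nucleophilic end is usually the nitrile carbon, C7. It reasoned that the ring oxygen would make C5 the nucleophilic carbon of the double bond and leave C1 the electrophilic one. From these premises, the forecaster argued that the best match would join C7 to C5 and C8 to C1. On the same basis, the forecaster thought that path 2 would pair like with like at both ends. The forecaster expected that path 1 would have the lower barrier.

Unless something else is named, barriers are counted from the separated molecules and given in electronic energy, in the gas phase, at ωB97M-V/def2-TZVP//B3LYP-D3(BJ)/def2-SVP. The blind forecast that path 1 would have the lower barrier does not hold: the barrier in electronic energy above the separated molecules at ωB97M-V/def2-TZVP//B3LYP-D3(BJ)/def2-SVP in the gas phase on path 2, 8.6 kcal/mol, and that on path 1, 9.5 kcal/mol, are about the same.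

How wide is the gap between them? The barrier in electronic energy above the separated molecules at ωB97M-V/def2-TZVP//B3LYP-D3(BJ)/def2-SVP in the gas phase of path 1 and that of path 2 lie 0.9 kcal/mol apart, which counts as about the same. Path 2 and path 1 lie too close to name a winner.

Now go to the transition states themselves. By bond order is meant the Wiberg bond order in the IAO basis, by charge the IAO charge, at B3LYP-D3(BJ)/def2-SVP. How far have the bonds come at these points? The transition state is early in both paths. Does one new bond run out in front on either path? At the transition state of path 1, C8-C1 and C7-C5 are about equally far along. For the other path, C7-C1 and C8-C5 are about equally far along at the transition state of path 2. The two paths are about the same in the mean share of their change in bond order that the two forming bonds have made, the charge on C7 and the synchronicity, all at the transition state.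

Now set the charges on C8, C5 and C1 side by side. Path 1 shows -0.27 e on C8 at the transition state of path 1, -0.22 e on C5 and 0.02 e on C1. Path 2 shows -0.25 e on C8 at the transition state of path 2, -0.25 e on C5 and 0.04 e on C1.

And what about the far end of each path, the two products? The reaction energy in electronic energy between the separate, relaxed molecules of the two sides at ωB97M-V/def2-TZVP//B3LYP-D3(BJ)/def2-SVP in the gas phase on path 2, -78.1 kcal/mol, and that on path 1, -78.8 kcal/mol, are about the same.

To close, hold the two barriers against each other once again: the barrier in electronic energy above the separated molecules at B3LYP-D3(BJ)/def2-SVP in the gas phase on path 2, 5.5 kcal/mol, and that on path 1, 6.1 kcal/mol, are about the same.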